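A: Two bonds break in `O=[c:8]1[o:6][c:4](-c2ccc(Cl)o2)[n:2][s:1]1>>O=[C:8]=[O:6].Clc1ccc([C:4]#[N+:2][S-:1])o1`: C4-O6 and S1-C8. No new bond forms.

B: What does that do to the ring?

A: The ring as drawn has five atoms: S1, N2, C4, O6 and C8. The chlorinated furan ring sits on C4, and C8 carries an oxygen outside the ring. Cutting the two bonds frees C8 and O6, with that outer oxygen, as carbon dioxide. C4, N2 and S1 stay behind as a chain on the furan ring. C8-O6 rises to a double bond. On the right, C4-N2 is drawn as a triple bond, with the positive charge on N2 and the negative charge on S1.

A: As drawn, from left to right, this step is a loss of carbon dioxide from a 1,3,4-oxathiazol-2-one to a nitrile sulfide.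

B: Two questions, then: how high is the saddle point, and how far does that number differ from level to level?

A: The saddle point and the minima on both sides were optimised at B3LYP-D3(BJ)/def2-SVP in the gas phase. Every further level is a single point on those structures. Barriers are counted from the reactant at its lowest located minimum; unless something else is named they are given in electronic energy, in the gas phase, at B3LYP-D3(BJ)/def2-SVP. For the saddle point the calculation finds a 35.3 kcal/mol barrier above the reactant at its lowest located minimum, in electronic energy at B3LYP-D3(BJ)/def2-SVP in the gas phase.

B: And the two sides of the step?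

A: Between them lies a reaction energy between the separate, relaxed molecules of the two sides, in electronic energy at B3LYP-D3(BJ)/def2-SVP in the gas phase that comes to 13.2 kcal/mol.

B: What happens when the dispersion term is taken away, at B3LYP/def2-SVP?

A: That leaves a 35.6 kcal/mol barrier above the reactant at its lowest located minimum, in electronic energy at B3LYP/def2-SVP//B3LYP-D3(BJ)/def2-SVP in the gas phase. At B3LYP-D3(BJ)/def2-SVP, in electronic energy, the D3(BJ) dispersion term moves the barrier, counted from the reactant at its lowest located minimum, by 0.3 kcal/mol, which counts as about the same. The two sides are separated by a reaction energy between the separate, relaxed molecules of the two sides, in electronic energy at B3LYP/def2-SVP//B3LYP-D3(BJ)/def2-SVP in the gas phase that comes to 8.7 kcal/mol.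

B: Now M06-2X/6-311+G(d,p)?

A: The saddle point comes out with a 40.3 kcal/mol barrier above the reactant at its lowest located minimum, in electronic energy at M06-2X/6-311+G(d,p)//B3LYP-D3(BJ)/def2-SVP in the gas phase. For the two sides there is a reaction energy between the separate, relaxed molecules of the two sides, in electronic energy at M06-2X/6-311+G(d,p)//B3LYP-D3(BJ)/def2-SVP in the gas phase that comes to 15.4 kcal/mol. Going from B3LYP-D3(BJ)/def2-SVP to M06-2X/6-311+G(d,p)//B3LYP-D3(BJ)/def2-SVP, in electronic energy in the gas phase, raises the barrier, counted from the reactant at its lowest located minimum, by 5.0 kcal/mol.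

B: The same question for M06-2X/def2-TZVP?

A: Here the saddle point has a 42.7 kcal/mol barrier above the reactant at its lowest located minimum, in electronic energy at M06-2X/def2-TZVP//B3LYP-D3(BJ)/def2-SVP in the gas phase. The two sides come with a reaction energy between the separate, relaxed molecules of the two sides, in electronic energy at M06-2X/def2-TZVP//B3LYP-D3(BJ)/def2-SVP in the gas phase that comes to 17.4 kcal/mol. Going from B3LYP-D3(BJ)/def2-SVP to M06-2X/def2-TZVP//B3LYP-D3(BJ)/def2-SVP, in electronic energy in the gas phase, raises the barrier, counted from the reactant at its lowest located minimum, by 7.4 kcal/mol.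

B: And ωB97X-D/def2-TZVP, to close the list?

A: The calculation has a 43.1 kcal/mol barrier above the reactant at its lowest located minimum, in electronic energy at ωB97X-D/def2-TZVP//B3LYP-D3(BJ)/def2-SVP in the gas phase. For the two sides it has a reaction energy between the separate, relaxed molecules of the two sides, in electronic energy at ωB97X-D/def2-TZVP//B3LYP-D3(BJ)/def2-SVP in the gas phase that comes to 17.1 kcal/mol. Going from B3LYP-D3(BJ)/def2-SVP to ωB97X-D/def2-TZVP//B3LYP-D3(BJ)/def2-SVP, in electronic energy in the gas phase, raises the barrier, counted from the reactant at its lowest located minimum, by 7.8 kcal/mol.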